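Read off the drawn structures, the dipole `C[N-:6][N+:2]#[C:9]C(F)(F)F` carries a methyl group on the terminal nitrogen N6 and a trifluoromethyl group on the terminal carbon C9, with N2 between them. Its partner `O=C(C(F)(F)F)[CH:8]=[CH2:1]` has an unsubstituted methylene end, C1, and a carbon C8 that bears a trifluoromethyl ketone. In the step, C9-C8 forms and N6-C1 forms, so a five-membered ring closes in `C[N:6]1[CH2:1][C@@H:8](C(=O)C(F)(F)F)[C:9](C(F)(F)F)=[N:2]1`, with the ketone-bearing carbon next to C9. At the transition state the reacting atoms form a ring of five atoms, and the ketone's carbonyl group is s-trans to the reacting C8-C1 double bond.

The forecaster reasoned that the nitrogen end of the dipole and the alkene bearing the ketone should pair well electronically, and that this should keep the barrier down. It reasoned that the trifluoromethyl group on C9 would temper the dipole as a donor and would add some height. For the reaction energy the forecaster argued that trading a pi system and a dipole for two sigma bonds in an easy ring should release a good deal of energy.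

A convention is needed before any energy is quoted: unless something else is named, an energy here is an electronic energy at ωB97M-V/def2-TZVP on geometries from B3LYP-D3(BJ)/def2-SVP in the gas phase, and a barrier is counted from the separated molecules. For this saddle point the calculation gives a barrier of 3.7 kcal/mol in electronic energy above the separated molecules at ωB97M-V/def2-TZVP//B3LYP-D3(BJ)/def2-SVP in the gas phase. Against that number, the blind forecast of 11.0 kcal/mol for the barrier in electronic energy above the separated molecules at ωB97M-V/def2-TZVP//B3LYP-D3(BJ)/def2-SVP in the gas phase lies 7.3 kcal/mol over the calculated value. The two sides of the step are separated by a -70.5 kcal/mol reaction energy in electronic energy between the separate, relaxed molecules of the two sides at ωB97M-V/def2-TZVP//B3LYP-D3(BJ)/def2-SVP in the gas phase. The blind forecast of -45.0 kcal/mol for the reaction energy in electronic energy between the separate, relaxed molecules of the two sides at ωB97M-V/def2-TZVP//B3LYP-D3(BJ)/def2-SVP in the gas phase lies 25.5 kcal/mol over the calculated value.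

The same saddle point can be quoted in other kinds of energy. Zero-point energy is the vibrational energy that a molecule keeps even in its lowest state. Its inclusion leads to a barrier of 4.8 kcal/mol in electronic energy with zero-point energy above the separated molecules at ωB97M-V/def2-TZVP//B3LYP-D3(BJ)/def2-SVP in the gas phase. As for enthalpy, going from electronic energy to enthalpy at B3LYP-D3(BJ)/def2-SVP in the gas phase moves the barrier, counted from the separated molecules, by 0.6 kcal/mol, which counts as about the same. The free energy is a different matter: going from electronic energy to free energy (harmonic, 1 atm) at B3LYP-D3(BJ)/def2-SVP in the gas phase raises the barrier, counted from the separated molecules, by 16.2 kcal/mol. With the alternative treatment of the low modes the computed result is a barrier of 19.8 kcal/mol in free energy (low modes after Grimme, 1 atm) above the separated molecules at ωB97M-V/def2-TZVP//B3LYP-D3(BJ)/def2-SVP in the gas phase. Changing the standard state while keeping that treatment yields a barrier of 17.9 kcal/mol in free energy (low modes after Grimme, 1 M) above the separated molecules at ωB97M-V/def2-TZVP//B3LYP-D3(BJ)/def2-SVP in the gas phase.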